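Bonds to settle in `C[B:5](C)[C@H:9]1[CH:6]=[CH:2][CH:3]=[C:4]1F>>C[B:5](C)[C@@H:6]1[CH:9]=[C:4](F)[CH:3]=[CH:2]1`: B5-C6 has to be made, B5-C9 has to be broken. As drawn, from left to right, this step is a [1,5]-sigmatropic shift of a boryl group around a cyclopentadiene ring. The reactant, `C[B:5](C)[C@H:9]1[CH:6]=[CH:2][CH:3]=[C:4]1F`, is a five-membered carbon ring with two double bonds, C6-C2 and C3-C4, and one saturated ring carbon, C9. C9 bears a hydrogen and the boryl group, whose boron, B5, carries two methyl groups and has three bonds in all, with no formal charge anywhere in the molecule. The ring neighbours of C9 are C6 and C4. C6 bears a hydrogen and C4 bears the fluorine, so the fluorine stands on a double-bond carbon directly next to the carbon with boron. C2 and C3 carry a hydrogen each and link the two double bonds through the single bond C2-C3.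

B5 ends on C6, the neighbour without fluorine, and both methyl groups stay on boron. Each of the five ring carbons has a bond that changes. C6-C2 drops to a single bond, and so does C3-C4. C9-C4 rises to a double bond, and so does C2-C3. The hydrogens and the fluorine stay on the carbons that bear them.

The product, `C[B:5](C)[C@H:6]1[CH:2]=[CH:3][C:4](F)=[CH:9]1`, has its new double bonds at C9-C4 and C2-C3, and its saturated ring carbon is now C6, bearing boron and a hydrogen. C9 stands between that carbon and C4, so the fluorine is one ring carbon removed from the carbon with boron.

Counted from the reactant at its lowest located minimum: electronic energies, gas phase, geometries from B3LYP-D3(BJ)/def2-SVP throughout. 3.5 kcal/mol at B3LYP-D3(BJ)/def2-SVP, 4.4 kcal/mol at B3LYP-D3(BJ)/def2-TZVP: this step's barrier moves by +0.9 kcal/mol between the two. Eight of ten of the 38 steps of its class computed alike show a move between +0.3 kcal/mol and +0.9 kcal/mol, with a median of +0.7 kcal/mol: this step lies at the upper edge of that span. Add the class's median to a barrier at B3LYP-D3(BJ)/def2-SVP: in eight of ten or more of these steps the sum lay within 0.4 kcal/mol of the barrier at B3LYP-D3(BJ)/def2-TZVP; on a next step of the class allow for as much. This step's own sum, 4.2 kcal/mol, misses its barrier at B3LYP-D3(BJ)/def2-TZVP by 0.2 kcal/mol: within the allowance; taken as it is, the barrier at B3LYP-D3(BJ)/def2-SVP misses that at B3LYP-D3(BJ)/def2-TZVP by 0.9 kcal/mol; this step is one of the 38 steps counted.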